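`C[N:3]=[CH2:9].C=[CH:4][CH3:6]`

Which bonds have to be made and broken at C9, N3, C4 and C6? You can read them off the reaction as drawn: `C[N:3]=[CH2:9].C=[CH:4][CH3:6]>>C[NH:3][CH3:9].C=[C:4]=[CH2:6]`. The steps of one class all share one pattern of changing bonds between the same elements; in this step a carbon-hydrogen bond forms, a hydrogen-nitrogen bond forms, two carbon-hydrogen bonds break, a carbon-carbon single bond becomes a double bond and a carbon-nitrogen double bond becomes a single bond; the members are steps that start from two molecules, taken from a public data set and computed anew. For the class it counts which bonds change and which of them share an atom, nothing else in the molecules; no member has more than 9 non-hydrogen atoms. Start with the two molecules: what are they? One is an imine, in which you see N3 carrying a methyl group and a double bond to C9, a methylene carbon. The other is propene. Its central carbon, C4, bears H4 and a double bond to an unlabelled methylene end, and its methyl carbon, C6, bears H6 and two further hydrogens. Where do the two named hydrogens go? H4 passes from C4 to C9: C4-H4 breaks and C9-H4 forms. H6 passes from C6 to N3: C6-H6 breaks and N3-H6 forms. And what happens between the heavy atoms? C6-C4 rises to a double bond, and C9-N3 drops to a single bond. How large is the ring at the saddle point? The reacting atoms C9, H4, C4, C6, H6 and N3 form a ring of six atoms. What comes out? You get dimethylamine, with the new N3-H6 bond on nitrogen and a methyl group at C9, and allene, in which C4 now bears two double bonds, one of them to C6. Both barriers are electronic energies in the gas phase, counted from the separated molecules, on geometries from B3LYP-D3(BJ)/def2-SVP. 54.5 kcal/mol at B3LYP/def2-SVP, 49.6 kcal/mol at B3LYP-D3(BJ)/def2-SVP: this step's barrier moves by -4.9 kcal/mol between the two. Eight of ten of the 54 steps of its class computed alike show a move between -6.6 kcal/mol and -4.8 kcal/mol, with a median of -5.8 kcal/mol: this step lies inside that span. Take the barrier at B3LYP/def2-SVP of a next step computed alike and add the median of its class; the barrier at B3LYP-D3(BJ)/def2-SVP should lie within 1.0 kcal/mol of that: of the steps counted, eight of ten or more bear that out. Left as it stands, this step's 54.5 kcal/mol at B3LYP/def2-SVP lies 4.9 kcal/mol from its barrier at B3LYP-D3(BJ)/def2-SVP; the sum with the median, 48.7 kcal/mol, is 0.9 kcal/mol off, within the allowance. The 54 steps counted include this step.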